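The bromo member is drawn as `Br[C:5]([CH:7]=[CH2:6])=[CH2:2].FC[CH:4]=[O:3]>>FC[C@@H:4]1[CH2:6][CH:7]=[C:5](Br)[CH2:2][O:3]1`. A bromine stands on C5 of the diene `[CH2:6]=[CH:7][C:5](=[CH2:2])Br`, and a fluoromethyl group stands on C4 of the aldehyde `O=CCF`. The methylsulfonyl member has the diene `[CH2:6]=[CH:7][C:5](=[CH2:2])S(C)(=O)=O`, with a methylsulfonyl group in place of the bromine on C5, and the same aldehyde. That one exchange is the whole difference between the two reactions.

Two bonds form, C6-C4 and C2-O3, and the product `FC[C@@H:4]1[CH2:6][CH:7]=[C:5](Br)[CH2:2][O:3]1` holds a ring of six atoms. In the same step C7-C5 rises to a double bond, while C6-C7, C5-C2 and C4-O3 each drop to a single bond. No new bond ends on C5. The varied group sits next to C2, an end of C2-O3, and C7 stands between C5 and C6, an end of C6-C4. C5 is doubly bonded in both drawings, to C2 in the diene and to C7 in the product, so the group stands on a doubly bonded carbon at both ends of the arrow. In the product C2 stands between C5 and O3, so a single ring atom separates the group's carbon from the oxygen. The fluoromethyl group on C4 is common to both members.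

What does the exchange on C5 do to the barrier? At the transition state, how long is the new bond that ends next to the group, and how long is the one beyond C7? What charge sits on C2, the atom beside the group? And where does each reaction end?

For the energies, unless something else is named, barriers are counted from the separated molecules and given in electronic energy, in the gas phase, at ωB97M-V/def2-TZVP//B3LYP-D3(BJ)/def2-SVP. The members are compared by their exo transition states, and the endo ones are left out. In the calculation, from the bromo member to the methylsulfonyl member the barrier in electronic energy above the separated molecules at ωB97M-V/def2-TZVP//B3LYP-D3(BJ)/def2-SVP in the gas phase goes down by 4.8 kcal/mol, from 25.3 kcal/mol to 20.5 kcal/mol.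

The transition states come next. Bond orders are Wiberg bond orders in the IAO basis and charges are IAO charges, at B3LYP-D3(BJ)/def2-SVP. On the path, the transition state is central in both members. Of the two new bonds, the one ending next to the group is the place to begin. Looking at that bond, C2-O3 at the transition state of the bromo member, 2.04 Å, is longer than that bond at the transition state of the methylsulfonyl member, 2.00 Å. The other new bond ends on C6, with C7 between that atom and the group's carbon. Here C6-C4 at the transition state of the bromo member, 2.07 Å, is shorter than that bond at the transition state of the methylsulfonyl member, 2.11 Å. Charge comes in as well, with -0.13 e on C2 at the transition state of the bromo member and -0.11 e on C2 at the transition state of the methylsulfonyl member. The two members are about the same in the charge on C6, the charge on C4 and the charge on O3, all at the transition state.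

Where each reaction ends is the next question for the pair. The reaction energy in electronic energy between the separate, relaxed molecules of the two sides at ωB97M-V/def2-TZVP//B3LYP-D3(BJ)/def2-SVP in the gas phase for the bromo member, -30.8 kcal/mol, is higher than that for the methylsulfonyl member, -32.7 kcal/mol. Returning to the barrier, the barrier in electronic energy above the separated molecules at B3LYP-D3(BJ)/def2-SVP in the gas phase for the methylsulfonyl member, 14.9 kcal/mol, is lower than that for the bromo member, 19.2 kcal/mol.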